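`FC(F)[CH2:7][OH:5].COC[N:3]=[CH2:6]`

Look first at what sits on the reacting atoms. C7 carries the hydroxyl oxygen O5, the hydrogen H7 and a difluoromethyl group, and O5 carries H5. On the other partner, the imine nitrogen N3 bears a methoxymethyl group, and the imine carbon C6 is a bare methylene end. Here is the step: `FC(F)[CH2:7][OH:5].COC[N:3]=[CH2:6]>>FC(F)[CH:7]=[O:5].COC[NH:3][CH3:6]`. The step drawn here, read from left to right, is an uncatalysed transfer of two hydrogens from an alcohol to an imine.

Which bonds have to change? O5-H5 breaks and H5-N3 forms, H7-C7 breaks and H7-C6 forms, C7-O5 rises to a double bond, and C6-N3 drops to a single bond.

What would you expect from the structures alone? The forecaster reasoned that a hydride would have to leave a saturated carbon with no cation or metal to help it. It reasoned that the difluoromethyl group would make that hydride less willing to go, and that the two hydrogen motions would have to be synchronized. The forecaster expected both demands to push the barrier up. The forecaster reasoned that the new carbon-oxygen double bond would be stronger than the lost carbon-nitrogen double bond. That should make the step exothermic. It thought the fluorinated aldehyde would give back part of the gain.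

So how high is the saddle point? Energies are given in electronic energy at ωB97M-V/def2-TZVP//B3LYP-D3(BJ)/def2-SVP in the gas phase and a barrier is counted from the separated molecules, unless something else is named. The calculation finds a barrier that comes to 28.5 kcal/mol above the separated molecules, in electronic energy at ωB97M-V/def2-TZVP//B3LYP-D3(BJ)/def2-SVP in the gas phase. The blind forecast of 36.0 kcal/mol for the barrier in electronic energy above the separated molecules at ωB97M-V/def2-TZVP//B3LYP-D3(BJ)/def2-SVP in the gas phase turned out 7.5 kcal/mol too high.

Now walk through the kinds of energy, starting from that bare electronic value. Zero-point energy is the vibrational energy that a molecule keeps even in its lowest state. With that term you get a barrier that comes to 26.9 kcal/mol above the separated molecules, in electronic energy with zero-point energy at ωB97M-V/def2-TZVP//B3LYP-D3(BJ)/def2-SVP in the gas phase. Next comes a barrier that comes to 26.2 kcal/mol above the separated molecules, in enthalpy at ωB97M-V/def2-TZVP//B3LYP-D3(BJ)/def2-SVP in the gas phase. Then you reach a barrier that comes to 38.9 kcal/mol above the separated molecules, in free energy (harmonic, 1 atm) at ωB97M-V/def2-TZVP//B3LYP-D3(BJ)/def2-SVP in the gas phase. What about the low modes? Here you read a barrier that comes to 39.8 kcal/mol above the separated molecules, in free energy (low modes after Grimme, 1 atm) at ωB97M-V/def2-TZVP//B3LYP-D3(BJ)/def2-SVP in the gas phase. And the standard state? It brings a barrier that comes to 37.0 kcal/mol above the separated molecules, in free energy (harmonic, 1 M) at ωB97M-V/def2-TZVP//B3LYP-D3(BJ)/def2-SVP in the gas phase. Beside it stands a barrier that comes to 37.9 kcal/mol above the separated molecules, in free energy (low modes after Grimme, 1 M) at ωB97M-V/def2-TZVP//B3LYP-D3(BJ)/def2-SVP in the gas phase.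

From where do you count? Shift the zero, and you have a barrier that comes to 38.0 kcal/mol above the complex of the two partners, in electronic energy at ωB97M-V/def2-TZVP//B3LYP-D3(BJ)/def2-SVP in the gas phase. The same zero serves for a barrier that comes to 37.3 kcal/mol above the complex of the two partners, in free energy (harmonic, 1 M) at ωB97M-V/def2-TZVP//B3LYP-D3(BJ)/def2-SVP in the gas phase. Counted from the complex of the two partners the barrier in electronic energy at B3LYP-D3(BJ)/def2-SVP in the gas phase is 13.8 kcal/mol higher than counted from the separated molecules. Keep basis-set superposition in mind: with a double-zeta basis, partners that sit close use each other's basis functions, so the complex and the saddle point both come out a few kcal/mol too low relative to the separated molecules.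

Where does the step lead? The path ends with a 6.9 kcal/mol reaction energy between the minima at the two ends of the path, in electronic energy at ωB97M-V/def2-TZVP//B3LYP-D3(BJ)/def2-SVP in the gas phase. A second figure is a 5.6 kcal/mol reaction energy between the minima at the two ends of the path, in electronic energy at B3LYP-D3(BJ)/def2-SVP in the gas phase. The calculation also gives a -0.9 kcal/mol reaction energy between the separate, relaxed molecules of the two sides, in electronic energy at ωB97M-V/def2-TZVP//B3LYP-D3(BJ)/def2-SVP in the gas phase. On that figure, the blind forecast of -6.0 kcal/mol for the reaction energy in electronic energy between the separate, relaxed molecules of the two sides at ωB97M-V/def2-TZVP//B3LYP-D3(BJ)/def2-SVP in the gas phase turned out 5.1 kcal/mol too low.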